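What sits on the reacting atoms, as drawn in `CN(C)C(=O)[N-:3]/[N+:9](C)=[N:8]/C.Br[C:6]#[CH:4]>>CN(C)C(=O)[N:3]1[N:9](C)[N:8](C)[C:6](Br)=[CH:4]1`: N3 carries a carbonyl with a dimethylamino group on it, N8 carries a methyl, C6 carries the bromine, and C4 carries the hydrogen. The step drawn here, read from left to right, is a 1,3-dipolar cycloaddition of an azimine to an alkyne. Left side, molecule one: the azimine `C/[N:8]=[N+:9](\C)[N-:3]C(=O)N(C)C`, an open chain of three nitrogens with N9 in the middle. N3 has the formal negative charge, N9 has the formal positive charge plus a methyl of its own, and N8-N9 is drawn as a double bond. Left side, molecule two: `[CH:4]#[C:6]Br`, bromoethyne, with a triple bond between C6 and C4. Right side: `CN(C)C(=O)[N:3]1[CH:4]=[C:6](Br)[N:8](C)[N:9]1C`, one neutral molecule built on a five-membered ring of three nitrogens and two carbons, in the sequence N3, N9, N8, C6, C4. Two bonds are new, N8-C6 and N3-C4, and nothing is gone as drawn. N8-N9 drops to a single bond. The triple bond of the left side is a double bond in the ring, between C6 and C4. The formal charges on N3 and N9 are absent on the right. By reaction energy is meant the difference between the separate, relaxed molecules of the two sides; the two levels differ in how the energy is computed, not in the structures: the geometries are those of B3LYP-D3(BJ)/def2-SVP; the comparison is of electronic energies in the gas phase. At B3LYP-D3(BJ)/def2-SVP this step's reaction energy is -63.1 kcal/mol; at B3LYP-D3(BJ)/def2-TZVP it is -55.0 kcal/mol; the shift is +8.1 kcal/mol. In this class, with 413 steps counted, shifts run from +7.8 kcal/mol to +11.4 kcal/mol in eight cases of ten, with a median of +9.5 kcal/mol; among those counted, this step lies inside that span. With a further step of this class in hand, the reaction energy at B3LYP-D3(BJ)/def2-TZVP is estimated as the one at B3LYP-D3(BJ)/def2-SVP plus 9.5 kcal/mol, allowing 1.9 kcal/mol (how far that span reaches from its median); the margin tells how well the one level can stand in for the other in this class, not how accurate either is. This step by the rule: -63.1 kcal/mol plus 9.5 kcal/mol comes to -53.6 kcal/mol, against -55.0 kcal/mol at B3LYP-D3(BJ)/def2-TZVP, a gap of 1.4 kcal/mol, inside the margin.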